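In `CC(C)(Br)[C:1]#[CH:8].C[S:4][OH:7]>>CC(C)(Br)[C:1](=[CH2:8])[S@@:4](C)=[O:7]`, the bonds to be made are C8-H7 and C1-S4, and the bond to be broken is O7-H7. As drawn, from left to right, this step is a syn addition of a sulfenic acid to an alkyne over five centres, giving the vinyl sulfoxide. The alkyne `[CH:8]#[C:1]C(C)(C)Br` has a terminal carbon, C8, which carries one hydrogen, and an internal carbon, C1, which carries a carbon bearing bromine and two methyl groups. The sulfenic acid `C[S:4][OH:7]` has a sulfur, S4, bonded to a methyl group and to O7, and O7 bears H7. H7 passes from O7 to C8, and in the product `[CH2:8]=[C:1]([S@@:4](C)=[O:7])C(C)(C)Br` C8 is a methylene end. C8-C1, drawn as a triple bond in the alkyne, is a double bond in the product. S4 there carries C1, its methyl group and a doubly bonded O7, and it is drawn as a stereocentre with one defined configuration. Every structure stays as optimised in the gas phase; a solvent model changes the energy alone; the barriers told here are electronic energies, all at B3LYP-D3(BJ)/def2-SVP; each barrier stands above the separated molecules. For this step a barrier of 4.2 kcal/mol in the gas phase stands beside one of 6.5 kcal/mol in a conductor-like polarizable continuum model of toluene, a shift of +2.3 kcal/mol with the change of medium. Looking at all 338 counted steps of this class, the barrier shifts by a median of +1.8 kcal/mol, in eight of ten steps by +1.4 kcal/mol to +2.1 kcal/mol; this step, itself counted, lies above that span. Should a further step of the class come up, to get the barrier in the conductor-like model of toluene, add 1.8 kcal/mol to the one in the gas phase, the margin being 0.4 kcal/mol (so far does the span reach from its median); the margin tells how well the one medium's barrier can stand in for the other's, nothing on the continuum model's accuracy. Worked through for this step, 4.2 kcal/mol plus 1.8 kcal/mol equals 6.0 kcal/mol, while the conductor-like model of toluene gives 6.5 kcal/mol, and that leaves 0.5 kcal/mol, outside the margin; had nothing been added, 2.3 kcal/mol would lie between the two.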